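Which bonds have to be made and broken in `C/[CH:9]=[CH:1]/[CH:8]=[CH2:2].[CH2:7]=[CH2:5]>>C[C@H:9]1[CH:1]=[CH:8][CH2:2][CH2:7][CH2:5]1`? As drawn, from left to right, this step is a Diels-Alder reaction.

Start with the two you have to make: C2-C7 and C9-C5, both new carbon-carbon single bonds. And what has to break? No bond breaks outright here, so look at the double bonds of the two molecules on the left of the arrow. The diene is a chain of five carbons with two double bonds, one between C9 and C1 and one between C8 and C2, joined through the single bond C8-C1. What sits at its reacting atoms? C2 is a methylene end, C1 and C8 each carry one hydrogen, and C9 carries one hydrogen and the methyl group, the fifth carbon of the chain. The other molecule is ethene, with C7 and C5 as its two methylene carbons and nothing else on them. Where do the new bonds land? The methylene end C2 meets C7, and the methyl-bearing end C9 meets C5. Now take the double bonds in turn. C2-C8 drops to a single bond, C1-C9 drops to a single bond, and C7-C5 drops to a single bond, while C8-C1 rises to a double bond. What do you find on the right of the arrow? A ring of six carbons, closed by the two new bonds, with its one double bond between C1 and C8. C9 now bears the methyl group and one hydrogen, and it is drawn as a stereocentre of one definite configuration.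

Both barriers are electronic energies in the gas phase, counted from the separated molecules, on geometries from B3LYP-D3(BJ)/def2-SVP. The barrier of this step: 16.6 kcal/mol at B3LYP-D3(BJ)/def2-SVP; 22.4 kcal/mol at ωB97M-V/def2-TZVP; the move, +5.8 kcal/mol. Over 3,831 steps of the class, computed alike, that change has a median of +6.7 kcal/mol; its middle eight tenths run from +4.2 kcal/mol to +8.0 kcal/mol: this step lies inside that span. For a next step of this class computed alike: add the class's median to the barrier at B3LYP-D3(BJ)/def2-SVP and allow for 2.5 kcal/mol: so near the sum came to the barrier at ωB97M-V/def2-TZVP in eight of ten or more of these steps. For this step too the sum came within the allowance: 23.3 kcal/mol, 0.9 kcal/mol from its barrier at ωB97M-V/def2-TZVP.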